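To make and break in `CCOC(=O)/[CH:1]=[CH:2]/[CH2:7][Se@:5](C)=[O:9]>>CCOC(=O)[C@H:1]([CH:2]=[CH2:7])[O:9][Se:5]C`: C1-O9 forms and C7-Se5 breaks. The reactant is an open-chain selenoxide: Se5, a stereocentre as drawn, carries a methyl group, the oxygen O9 and the methylene carbon C7. C7 is joined to C2, and C2 to C1 by a double bond drawn E. C1 carries the ethyl ester group and one hydrogen, with the ester carbonyl carbon bonded directly to this reacting atom; C2 carries one hydrogen and C7 two. In the same step C2-C7 rises to a double bond, while C1-C2 and Se5-O9 each drop to a single bond. The reacting atoms C1, C2, C7, Se5 and O9 form a ring of five atoms at the transition state, where the ester carbonyl group is s-cis to the reacting C1-C2 double bond. What is new in the product: C1 is a stereocentre bearing O9 and a vinyl group made of C2 and C7, with C7 now a methylene end, and Se5 bears the methyl group and O9 alone.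

33 reactions that we have computed ourselves make up a card (a summary in numbers, counted over reactions of one class) of this reaction's class: each is, as drawn, a [2,3]-sigmatropic rearrangement of an allylic sulfoxide or selenoxide (the Mislow-Evans type); these reactions all start from allyl methyl selenoxide, or an allyl methyl selenoxide with a group on the middle carbon or an (E) group on the far end carbon of the allyl part. A barrier counts from the minimum at the reactant end of the path; all energies are electronic, at ωB97M-V/def2-TZVP//B3LYP-D3(BJ)/def2-SVP in the gas phase. The card's barriers have a median of 16.5 kcal/mol; eight of ten lie between 14.9 kcal/mol and 19.0 kcal/mol. The card's test on itself: each member is left out in turn and given the median of the others; the mean absolute error is 1.3 kcal/mol, and 82% of the estimates lie within two kcal/mol. For this reaction, left out of the count, the card says 16.5 kcal/mol. This reaction's calculated barrier is 17.7 kcal/mol. The range of eight in ten of the card's barriers has this one inside it. The estimate missed by 1.2 kcal/mol, too low; that is about as large as the card's mean error of 1.3 kcal/mol. At the saddle point, C1-O9: between 2.06 Å and 2.15 Å in eight of ten of the card's reactions, 2.12 Å by the card's estimate, 2.08 Å in the calculation; C7-Se5: between 2.42 Å and 2.60 Å in eight of ten of the card's reactions, 2.50 Å by the card's estimate, 2.61 Å in the calculation.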